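`O=C1CC[N+:3](=[CH2:8])[N-:4]1.C[C:7](CO)=[CH2:6]>>C[C@@:7]1(CO)[N:4]2C(=O)CC[N:3]2[CH2:8][CH2:6]1`

`O=C1CC[N+:3](=[CH2:8])[N-:4]1.CO[C:7](C)=[CH2:6]>>CO[C@@:7]1(C)[N:4]2C(=O)CC[N:3]2[CH2:8][CH2:6]1`

The two reactions shown share their class: either one, taken from left to right as drawn, is a 1,3-dipolar cycloaddition of an azomethine imine to an alkene.

One change between the two: the group on C7 is hydroxymethyl in the hydroxymethyl member and methoxy in the methoxy member. The left-hand side of each holds two molecules. The first is the same in both, a five-membered ring with a carbonyl group. In it, N3 carries the positive formal charge and a double bond out to the methylene carbon C8, while N4 carries the negative formal charge and is bonded to the carbonyl carbon. The second is an alkene: C6 is its terminal methylene, double-bonded to C7, and C7 carries a methyl group and the changed group. The right-hand side of each is one molecule, two five-membered rings fused along the nitrogen-nitrogen bond. It has two new bonds: C8-C6 forms and N4-C7 forms. C8-N3 drops to a single bond, C6-C7 drops to a single bond, and the formal charges on N3 and N4 are gone. On both sides the changed group sits directly on C7, an atom whose bonds change. In the hydroxymethyl member a methylene carbon stands between C7 and the oxygen; in the methoxy member the oxygen is bonded to C7 itself. On the right-hand side that group is next to N4 and C6.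

Which member has the lower, that is the more negative, reaction energy is said only for differences above 1.0 kcal/mol; either member's reaction energy is a difference between the separate, relaxed molecules of the two sides: right-hand side less left-hand side; what is compared throughout is the reaction energy at B3LYP-D3(BJ)/def2-SVP in the gas phase; the four numbers rest on the structures optimised at B3LYP-D3(BJ)/def2-SVP, on which the harmonic frequencies are computed at the same level; zero-point correction means adding, for each molecule, the energy that its harmonic vibrations keep at absolute zero.

The reaction energies in electronic energy are -51.6 kcal/mol (the hydroxymethyl member) and -41.2 kcal/mol (the methoxy member); the difference comes to 10.4 kcal/mol, and the lower value belongs to the hydroxymethyl member.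

The hydroxymethyl member's reaction energy in the zero-point-corrected energy amounts to -46.0 kcal/mol, the methoxy member's to -36.7 kcal/mol: the hydroxymethyl member is lower in reaction energy by 9.3 kcal/mol.

The methoxy member's reaction energy less the hydroxymethyl member's equals the energy of an exchange on paper, in which the methoxy member's reaction runs forwards and the hydroxymethyl member's backwards.

The hydroxymethyl member's reaction energy shifts by +5.6 kcal/mol between electronic energy and the zero-point-corrected energy; the methoxy member's shifts by +4.5 kcal/mol; that takes the difference from +10.4 kcal/mol to +9.3 kcal/mol: a change of 1.1 kcal/mol.

From 303 reactions of this class 288 pairs were formed and counted: one reaction energy shifts by 4.9 kcal/mol and a pair's difference by 0.2 kcal/mol (median sizes); in eight pairs out of ten the difference changes by 0.5 kcal/mol at most; of 200 pairs with a lower member in electronic energy, that member is still the lower in the zero-point-corrected energy in 184, the other one in none, and the call is too close in 16; the pairs counted for the class include this pair.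

If a further pair from the class is to be judged, take the difference in the zero-point-corrected energy to be its value in electronic energy: within 0.5 kcal/mol of that value eight times out of ten; of the 200 ranked pairs the ranking survives in 184; single reaction energies are shifted at least twice as much, 4.9 kcal/mol against 0.2 kcal/mol in the median; what is measured is the change of the kind of energy, not the error of the harmonic treatment.

In this pair the difference changes by 1.1 kcal/mol, outside the rule's 0.5 kcal/mol; the ranking is the same both times: the hydroxymethyl member lies lower in electronic energy and in the zero-point-corrected energy.

How often such an estimate holds was counted on some computed cases of the class; for further cases it may hold less often.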